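`COC(OC)[C@@:4]1(C)[CH2:7][O:8][C:2]1=O`

C4 carries a methyl group and a dimethoxymethyl group, and its neighbour C7 is a methylene. C2 bears a carbonyl oxygen, and O8 links C7 to C2. One further bond, C4-C2, completes the circle. The starting molecule, `COC(OC)[C@@:4]1(C)[CH2:7][O:8][C:2]1=O`, holds a four-membered ring.

Which bonds can go? The ring can open across two pairs of opposite bonds. The loss of carbon dioxide runs as `COC(OC)[C@@:4]1(C)[CH2:7][O:8][C:2]1=O>>COC(OC)[C:4](C)=[CH2:7].O=[C:2]=[O:8]`. There C4-C2 and C7-O8 break, and C4-C7 and O8-C2 gain double-bond character. The products are the alkene `C=C(C)C(OC)OC` and carbon dioxide, `O=C=O`. The loss of a ketene runs as `COC(OC)[C@@:4]1(C)[CH2:7][O:8][C:2]1=O>>COC(OC)[C:4](C)=[C:2]=O.[CH2:7]=[O:8]`. There C4-C7 and O8-C2 break, and C4-C2 and C7-O8 gain double-bond character. The products are the ketene `COC(OC)C(C)=C=O` and formaldehyde, `C=O`. Each path touches the same four ring bonds, with the roles swapped.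

What should one expect from the structures alone? The forecaster reasoned that carbon dioxide would be an exceptionally stabilized fragment. It expected a strongly downhill fragmentation on that path. A ketene and formaldehyde should be two relatively high-energy pieces, and the split into them should be uphill. The forecaster argued that C4-C7 would have to break with no heteroatom to assist it, but that premise is mistaken, as C7 bears the ring oxygen O8, whose lone pair can assist the cleavage. The forecaster expected that the loss of carbon dioxide would have the clearly lower barrier, and it guessed a figure for the gap between the two.

Now the energies. Unless something else is named, an energy here is an electronic energy at ωB97M-V/def2-TZVP on geometries from B3LYP-D3(BJ)/def2-SVP in the gas phase, and a barrier is counted from the reactant at its lowest located minimum. The blind forecast that the loss of carbon dioxide path would have the lower barrier holds: the barrier in electronic energy above the reactant at its lowest located minimum at ωB97M-V/def2-TZVP//B3LYP-D3(BJ)/def2-SVP in the gas phase on the loss of a ketene path, 63.5 kcal/mol, is higher than that on the loss of carbon dioxide path, 43.0 kcal/mol. The size of the gap is the second matter: the blind forecast of 12.0 kcal/mol for the gap by which the loss of carbon dioxide path would lie below the other, both barriers taken in electronic energy above the reactant at its lowest located minimum at ωB97M-V/def2-TZVP//B3LYP-D3(BJ)/def2-SVP in the gas phase, came out 8.5 kcal/mol too small.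

What do the two saddle points look like? By bond order is meant the Wiberg bond order in the IAO basis, by charge the IAO charge, at B3LYP-D3(BJ)/def2-SVP. One saddle point shows C4-C2 at 1.82 Å and C7-O8 at 2.09 Å at the transition state of the loss of carbon dioxide path. In that structure C7-O8 is further along than C4-C2 at the transition state of the loss of carbon dioxide path, and the transition state of the loss of carbon dioxide path is central. The other saddle point shows C4-C7 at 2.16 Å and O8-C2 at 1.98 Å at the transition state of the loss of a ketene path, and the transition state of the loss of a ketene path is late.

With both saddle points in view, their heights can be set side by side. The barrier in electronic energy above the reactant at its lowest located minimum at ωB97M-V/def2-TZVP//B3LYP-D3(BJ)/def2-SVP in the gas phase of the loss of a ketene path lies 20.5 kcal/mol above that of the loss of carbon dioxide path. The loss of carbon dioxide path is favoured over the loss of a ketene path, of the paths computed.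

What waits beyond each saddle point? The reaction energy in electronic energy between the separate, relaxed molecules of the two sides at ωB97M-V/def2-TZVP//B3LYP-D3(BJ)/def2-SVP in the gas phase on the loss of a ketene path, 41.3 kcal/mol, is higher than that on the loss of carbon dioxide path, -9.4 kcal/mol.

What carries the charge at the two saddle points? The four ring atoms can be taken in turn. Start with the ring oxygen: the charge on O8 at the transition state of the loss of carbon dioxide path, -0.48 e, and that at the transition state of the loss of a ketene path, -0.48 e, are about the same. For the methylene carbon, the charge on C7 at the transition state of the loss of a ketene path, 0.10 e, is more positive than that at the transition state of the loss of carbon dioxide path, -0.04 e. At the carbon with the methyl group, the charge on C4 at the transition state of the loss of carbon dioxide path, -0.10 e, is more positive than that at the transition state of the loss of a ketene path, -0.13 e. For the carbonyl carbon, the charge on C2 at the transition state of the loss of a ketene path, 0.46 e, is more negative than that at the transition state of the loss of carbon dioxide path, 0.59 e.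

Does the charge on C2 at the transition state go along with the barrier?

In this pair the lower barrier in electronic energy above the reactant at its lowest located minimum at ωB97M-V/def2-TZVP//B3LYP-D3(BJ)/def2-SVP in the gas phase goes with the more positive charge on C2 at the transition state.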